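`[H]/N=C(N)/[C:1](C)=[C:2](\[NH2:4])[CH3:6]`

Start with the groups on the two carbons of the double bond, C1 and C2. C1 carries a methyl group and an amidine group, whose central carbon bears one imine nitrogen and one amino nitrogen. C2 carries the amino group of N4 and the methyl group C6. What kind of molecule is this? An enamine: the amino nitrogen N4 stands directly on a carbon of the double bond. Written out with its labels, the step is `[H]/N=C(N)/[C:1](C)=[C:2](\[NH2:4])[CH3:6]>>[H]/N=C(\N)[C:1](C)([C-:2]=[NH2+:4])[CH3:6]`. Steps of two public data sets, computed anew, with the same pattern of forming, breaking and order-changing bonds between the same elements make up its class.

Both sides are neutral overall, and both hold the same atoms. Which bonds change, then? Four of them, all among C1, C2, C6 and N4. What becomes of the methyl group on C2? C6-C2 breaks and C6-C1 forms, so this methyl group leaves C2 and binds to the neighbouring carbon. And the double bond? C1-C2 drops to a single bond, and C2-N4 rises to a double bond. Do any hydrogens change place? None do: N4 keeps its two hydrogens, and the imine nitrogen keeps its own. The atoms of the amidine group keep their bonds as drawn, and the methyl group already on C1 stays there.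

What do you find at the saddle point? There, three of the four labelled atoms, C1, C2 and C6, form a ring, and C2-N4, a bond that changes, lies outside it.

What is new in the product? C1 now bears four carbon neighbours: two methyl groups, the amidine carbon and C2. C2 bears C1 and N4 alone and carries a formal negative charge, while N4 carries a formal positive charge.

The geometries come from B3LYP-D3(BJ)/def2-SVP; the barriers, electronic energies in the gas phase, count from the minimum at the reactant end of the path. At M06-2X/def2-TZVP this step's barrier is 83.7 kcal/mol, at ωB97M-V/def2-TZVP 82.8 kcal/mol: a move by -0.9 kcal/mol. Eight of ten of the 116 steps of its class computed alike show a move between -1.1 kcal/mol and +0.6 kcal/mol, with a median of -0.3 kcal/mol: this step lies inside that span. The class's median move, -0.3 kcal/mol, is small: what counts on a next step of this class computed alike is the allowance: the barrier at M06-2X/def2-TZVP with the median added came within 0.9 kcal/mol of the barrier at ωB97M-V/def2-TZVP in eight of ten or more of these steps. For this step too the sum came within the allowance: 83.4 kcal/mol, 0.6 kcal/mol from its barrier at ωB97M-V/def2-TZVP; taken as it is, the barrier at M06-2X/def2-TZVP misses that at ωB97M-V/def2-TZVP by 0.9 kcal/mol; this step is one of the 116 steps counted.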